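In `C=[CH:6][N:3](N)/[C:2](N)=[N:1]/C>>C=[CH:6][N:1](C)/[C:2](N)=[N:3]/N`, C6-N1 has to be made and N3-C6 has to be broken. What changes in this step is this: a carbon-nitrogen bond forms, a carbon-nitrogen bond breaks, a carbon-nitrogen single bond becomes a double bond and a carbon-nitrogen double bond becomes a single bond; the class of this step holds steps that start from one molecule, taken from two public data sets and computed anew, that share one pattern of such changes with it. Of a structure only the changing bonds, and which of them have an atom in common, decide on membership; 9 non-hydrogen atoms is the largest member's size.

What is the reactant? It is a neutral open-chain molecule built around C2, a carbon that carries three nitrogens: N1, N3 and an amino group. C2 is double-bonded to N1, and N1 has one further neighbour, a methyl group. N3 is singly bonded to C2 and has two further neighbours: an amino group of its own and C6. C6 is the inner carbon of a vinyl group, and the other end of that group is a methylene.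

What is new in the product? It is an isomer of the reactant. The vinyl group now stands on N1, beside the methyl group. N3-C2 rises to a double bond and C2-N1 drops to a single bond. N1 now has three neighbours, while N3 has two: C2 and its amino group.

Which atoms take part at the saddle point? There the reacting atoms C6, N1, C2 and N3 form a ring of four atoms.

The geometries come from B3LYP-D3(BJ)/def2-SVP; the barriers, electronic energies in the gas phase, count from the minimum at the reactant end of the path. This step's barrier reads 56.0 kcal/mol at B3LYP/def2-SVP and 56.1 kcal/mol at B3LYP-D3(BJ)/def2-SVP, a move by +0.1 kcal/mol. Over 83 steps of the class, computed alike, that change has a median of 0.0 kcal/mol; its middle eight tenths run from -0.8 kcal/mol to +0.7 kcal/mol: this step lies inside that span. The class's median move is small, 0.0 kcal/mol, so it is the allowance that counts; what carries over to a next step computed alike is the barrier at B3LYP/def2-SVP plus the class's median, with an allowance of 0.8 kcal/mol, as an estimate of the barrier at B3LYP-D3(BJ)/def2-SVP: the sum lay that near in eight of ten or more of the steps counted. Taken as it is, this step's barrier at B3LYP/def2-SVP misses the one at B3LYP-D3(BJ)/def2-SVP by 0.1 kcal/mol; once the median is added the distance is 0.1 kcal/mol (the sum: 56.0 kcal/mol): within the allowance. This step belongs to the 83 steps counted.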